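What sits at the reacting atoms of `N#Cc1cccc([C:10]#[N+:6][N-:9][C:8]2=[C:2]([CH3:1])CCC2)c1>>N#Cc1cccc(/[CH:10]=[N:6]/[N:9]=[C:8]2/CCC[C:2]2=[CH2:1])c1`? On the left, C10 is the carbon end of the nitrile imine. It carries a phenyl ring, and that ring bears a cyano group meta to C10. C10 is triply bonded to N6, which has the formal positive charge, and N6 is singly bonded to N9, which has the formal negative charge. N9 is attached to C8, a member of a five-membered carbon ring. C8 is double-bonded to its ring neighbour C2, and C2 carries the methyl group of C1, one of whose hydrogens is H1. The other three ring atoms are methylene groups.

The step drawn here, read from left to right, is a [1,6] shift of hydrogen from a methyl group, cis to the dipole on the far carbon of the vinyl group, to the nitrile carbon of an N-vinyl nitrile imine, giving an azine. This shift is one of two rival steps of this nitrile imine, and this calculation does not show it to beat the other, ring closure to a 4H-pyrazole.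

Which bonds change, and between which atoms? H1 is the one atom that changes its partner: the H1-C1 bond breaks and the H1-C10 bond forms. Among the heavy atoms, C1-C2 rises to a double bond, C2-C8 drops to a single bond, C8-N9 rises to a double bond, and N6-C10 goes from triple to double.

What is new in the product, `[CH2:1]=[C:2]1CCC/[C:8]1=[N:9]/[N:6]=[CH:10]/c1cccc(C#N)c1`? It carries no formal charges. C10 now bears the former H1 beside its aryl ring, and C1 has become a methylene end outside the five-membered ring.

Gas phase, electronic energies, barriers from the reactant at its lowest located minimum; the geometries come from B3LYP-D3(BJ)/def2-SVP. This step's barrier is 25.2 kcal/mol at B3LYP-D3(BJ)/def2-SVP and 25.3 kcal/mol at ωB97M-V/def2-TZVP: it moves by +0.1 kcal/mol. In its class 99 steps are computed alike, median move +1.3 kcal/mol; the middle eight tenths reach from -0.2 kcal/mol to +2.3 kcal/mol: this step lies inside that span. In size the class's median move, +1.3 kcal/mol, stays under the allowance, so the allowance matters more; the barrier at ωB97M-V/def2-TZVP of a next step computed alike is estimated by its barrier at B3LYP-D3(BJ)/def2-SVP with the class's median added, give or take 1.5 kcal/mol: of the steps counted, eight of ten or more bear that out. The bare distance between this step's two barriers is 0.1 kcal/mol; counting the median in, the sum is 26.5 kcal/mol, the distance 1.2 kcal/mol: within the allowance; on this step the median added makes the miss larger, not smaller. This step is itself among the 99 steps counted.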